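The alkene `[CH2:5]=[CH:2]C#N` carries a cyano group on C2, while C5 is an unsubstituted methylene end. The peracid `[O:3]=[C:7]([O:6][OH:9])C(F)(F)F` has a trifluoromethyl group on the carbonyl carbon C7. From C7 the chain runs through O6 to the terminal oxygen O9, and O9 bears H9. The carbonyl oxygen O3 is the other neighbour of C7.

What must happen can be read from the products `N#C[C@H:2]1[CH2:5][O:9]1` and `[O:6]=[C:7]([OH:3])C(F)(F)F`. The bonds C5-O9 and C2-O9 form, which closes a three-membered ring. The bond O9-O6 breaks. H9 leaves O9 and is taken up by O3, so O9-H9 breaks and H9-O3 forms.

How high would the climb be? The forecaster reasoned that the trifluoromethyl group makes O9 strongly electrophilic and weakens the oxygen-oxygen bond. It reasoned that the cyano group draws electron density out of the double bond and leaves a poor nucleophile. The two effects were expected to cancel in part.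

Which bond would go first? The forecaster mistakenly thought that C5 is less deactivated by the cyano group, which in fact makes C5 the electrophilic end of the alkene, and from that premise expected O9 to reach C5 preferentially. The proton transfer was expected to come only once the new carbon-oxygen bonds are substantially formed.

Where would the saddle point lie, and what shape would the path have? The forecaster argued that oxygen transfers reach their transition state with the new bonds only partly made and the oxygen-oxygen bond only partly stretched, so it should be early. It reasoned that carbon-oxygen bonding would come ahead of the saddle and that proton transfer and oxygen-oxygen cleavage would come behind it. The descent should therefore show a distinct second phase, two stages through one transition state.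

Now to the calculation, with two conventions set down at the outset. For all that comes next, energies are given in electronic energy at B3LYP-D3(BJ)/def2-SVP in the gas phase, unless something else is named, and a barrier is counted from the complex of the two partners. Also, the bond orders are of Wiberg's kind, in the IAO basis.

Where do the atoms stand near the reactant end? The distances from O9 to the two alkene carbons and the state of the peroxide bond are the things to look at: at 2% of the stretch of the path in which the bonds change the electronic energy at B3LYP-D3(BJ)/def2-SVP in the gas phase is 10.8 kcal/mol above the complex of the two partners, with C5-O9 at 2.29 Å (bond order 0.07), C2-O9 at 2.56 Å (0.05), H9-O3 at 1.77 Å (0.09), O9-H9 at 0.99 Å (0.76), O9-O6 at 1.47 Å (0.91).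

How high is the top? The path's own level yields a barrier of 21.1 kcal/mol in electronic energy above the complex of the two partners at B3LYP-D3(BJ)/def2-SVP in the gas phase. Single points on the same geometries give a barrier of 31.9 kcal/mol in electronic energy above the complex of the two partners at ωB97M-V/def2-TZVP//B3LYP-D3(BJ)/def2-SVP in the gas phase. Against this, the blind forecast of 15.0 kcal/mol for the barrier in electronic energy above the complex of the two partners at B3LYP-D3(BJ)/def2-SVP in the gas phase came out 6.1 kcal/mol too low.

Where along the stretch is that top reached? The transition state lies at 37% of the stretch of the path in which the bonds change. The blind forecast that the transition state would be early holds: judged by how far the bond changes have come, the transition state is early.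

What does the molecule look like beyond the saddle? Worth watching are the two carbon-oxygen contacts side by side, the peroxide bond, and whether H9 still sits on O9: at 52% of the stretch of the path in which the bonds change the electronic energy at B3LYP-D3(BJ)/def2-SVP in the gas phase is 17.6 kcal/mol above the complex of the two partners, with C5-O9 at 1.69 Å (bond order 0.66), C2-O9 at 2.14 Å (0.34), H9-O3 at 1.66 Å (0.16), O9-H9 at 1.02 Å (0.70), O9-O6 at 1.96 Å (0.33).

Do the bonds change together or one after the other? Along the path C5-O9 and O9-O6 change together, and along the path C2-O9 lags behind C5-O9. For the proton, along the path O9-H9 and H9-O3 change together. As to sequence, the blind forecast that C5-O9 would change before H9-O3 along the path holds: along the path C5-O9 changes before H9-O3.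

That leaves the shape of the path. The forecast that the path would run in two stages does not hold: the path runs in one stage.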